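`O=[N+]([O-])c1ccc([N:6]=[N+:7]=[N-:5])cc1.N#C[C:3](C#N)=[CH2:2]`

At the board we have two bonds to make, N6-C2 and N5-C3, and the labelled reaction shows where they go: `O=[N+]([O-])c1ccc([N:6]=[N+:7]=[N-:5])cc1.N#C[C:3](C#N)=[CH2:2]>>N#C[C:3]1(C#N)[N:5]=[N:7][N:6](c2ccc([N+](=O)[O-])cc2)[CH2:2]1`. Let us walk through the atoms. The azide `[N-:5]=[N+:7]=[N:6]c1ccc([N+](=O)[O-])cc1` brings N6, which carries the nitrophenyl group, and the terminal N5, with N7 between them. The alkene `[CH2:2]=[C:3](C#N)C#N` brings the methylene end C2 and the carbon C3, which carries both cyano groups. Nothing breaks outright in the drawing, and C2-C3 and N6-N7 each drop to a single bond. The product `N#CC1(C#N)CN(c2ccc([N+](=O)[O-])cc2)N=N1` has a five-membered ring.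

As drawn, from left to right, this step is a 1,3-dipolar cycloaddition of an azide to an alkene.

We now have three questions on the board. How high is the climb to the saddle point? In which kind of energy do we quote it? From which starting point do we count it?

Let us fix our convention: here the level is ωB97M-V/def2-TZVP//B3LYP-D3(BJ)/def2-SVP in the gas phase, energies are told in electronic energy and a barrier is measured from the separated molecules, save where something else is named. With that agreed, the saddle point stands at a 17.6 kcal/mol barrier in electronic energy above the separated molecules at ωB97M-V/def2-TZVP//B3LYP-D3(BJ)/def2-SVP in the gas phase.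

Now we go through the kinds of energy, one at a time. Zero-point energy comes in first, and the calculation has an 18.4 kcal/mol barrier in electronic energy with zero-point energy above the separated molecules at ωB97M-V/def2-TZVP//B3LYP-D3(BJ)/def2-SVP in the gas phase. For enthalpy we write down an 18.1 kcal/mol barrier in enthalpy above the separated molecules at ωB97M-V/def2-TZVP//B3LYP-D3(BJ)/def2-SVP in the gas phase.

The next quantity is the one that enters a rate constant: the difference between the saddle point and the state we count from, at fixed temperature and pressure.

For the same saddle point we find a 30.2 kcal/mol barrier in free energy (harmonic, 1 atm) above the separated molecules at ωB97M-V/def2-TZVP//B3LYP-D3(BJ)/def2-SVP in the gas phase. Our next entry concerns the low modes, and here we have a 31.5 kcal/mol barrier in free energy (low modes after Grimme, 1 atm) above the separated molecules at ωB97M-V/def2-TZVP//B3LYP-D3(BJ)/def2-SVP in the gas phase. Then we turn to the standard state, which brings a 28.3 kcal/mol barrier in free energy (harmonic, 1 M) above the separated molecules at ωB97M-V/def2-TZVP//B3LYP-D3(BJ)/def2-SVP in the gas phase. The low-mode treatment and this standard state combine in a 29.6 kcal/mol barrier in free energy (low modes after Grimme, 1 M) above the separated molecules at ωB97M-V/def2-TZVP//B3LYP-D3(BJ)/def2-SVP in the gas phase.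

Next we move our zero. The two partners also form a complex, the minimum at the reactant end of the path. From this minimum the calculation places a 21.6 kcal/mol barrier in electronic energy above the complex of the two partners at ωB97M-V/def2-TZVP//B3LYP-D3(BJ)/def2-SVP in the gas phase. The same saddle point also carries a 24.7 kcal/mol barrier in free energy (harmonic, 1 atm) above the complex of the two partners at ωB97M-V/def2-TZVP//B3LYP-D3(BJ)/def2-SVP in the gas phase. With the other low-mode treatment we write a 23.4 kcal/mol barrier in free energy (low modes after Grimme, 1 atm) above the complex of the two partners at ωB97M-V/def2-TZVP//B3LYP-D3(BJ)/def2-SVP in the gas phase.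

How far apart do the two zeros lie?

Counted from the complex of the two partners the barrier in electronic energy at B3LYP-D3(BJ)/def2-SVP in the gas phase is 5.6 kcal/mol higher than counted from the separated molecules. Keep basis-set superposition in mind: with a double-zeta basis, partners that sit close use each other's basis functions, so the complex and the saddle point both come out a few kcal/mol too low relative to the separated molecules.

Where does the step lead?

The path shows a -10.1 kcal/mol reaction energy in electronic energy between the minima at the two ends of the path at B3LYP-D3(BJ)/def2-SVP in the gas phase.

The step has a -15.5 kcal/mol reaction energy in electronic energy between the minima at the two ends of the path at ωB97M-V/def2-TZVP//B3LYP-D3(BJ)/def2-SVP in the gas phase.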